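`N#C[C:2](C#N)=[CH:4][CH2:6][N:9]=[N+:1]=[N-:7]>>N#C[C:2](C#N)([CH:4]=[CH2:6])[N:7]=[N+:1]=[N-:9]`

`COC[C:2](COC)=[CH:4][CH2:6][N:9]=[N+:1]=[N-:7]>>COC[C:2](COC)([CH:4]=[CH2:6])[N:7]=[N+:1]=[N-:9]`

As drawn, from left to right, either reaction is a [3,3]-sigmatropic shift of an allylic azide (Winstein rearrangement).

In the cyano member and the methoxymethyl member alike, the reacting atoms are the same six: an allyl unit C2, C4, C6 and an azide chain N9, N1, N7. Each reactant is a primary allylic azide: C6 is a methylene carbon bearing the azide through N9, C4 carries one hydrogen, and C4-C2 is drawn as the double bond. N7 stands at the free end of the azide chain, and N1 is its central atom. The new bond N7-C2 forms and N9-C6 breaks. In the same step, C4-C2 drops to a single bond and C6-C4 rises to a double bond. The azide chain stays intact with its ends exchanged: N7 is the nitrogen bonded to carbon in the product, and N9 is the free end. The one change from member to member is the group on C2. C2 bears two cyano groups in the cyano member and two methoxymethyl groups in the methoxymethyl member. These groups sit directly on an atom that takes on a new bond, and they stay on it. Each product is a tertiary allylic azide: C2 carries N7, its two unchanged groups and a vinyl group made up of C4 and C6.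

A barrier means, for both members, the height above the reactant at its lowest located minimum; a gap is called only where it is larger than 1.0 kcal/mol; the geometries come from B3LYP-D3(BJ)/def2-SVP for both kinds of energy, the harmonic frequencies from the same level; every barrier below is computed at B3LYP-D3(BJ)/def2-SVP in the gas phase; 298.15 K and 1 atm, ideal gas, are the conditions of the free energies. The cyano member's barrier stands at 32.3 kcal/mol and the methoxymethyl member's at 24.3 kcal/mol in electronic energy; between the two lies a gap of 8.0 kcal/mol, the methoxymethyl member being the lower. In free energy one finds a barrier of 32.3 kcal/mol for the cyano member and of 24.0 kcal/mol for the methoxymethyl member, a gap of 8.3 kcal/mol with the methoxymethyl member as the lower. With the change of the kind of energy the cyano member's barrier moves by 0.0 kcal/mol and the methoxymethyl member's by -0.3 kcal/mol; the gap, the methoxymethyl member's barrier less the cyano member's, goes from -8.0 kcal/mol to -8.3 kcal/mol: a move of 0.3 kcal/mol. Across 107 counted pairs of 83 reactions in this class, a barrier's move has a median size of 0.1 kcal/mol, a gap's move one of 0.3 kcal/mol, and eight of ten gaps move by no more than 0.6 kcal/mol; counted over the 93 pairs whose gap is called in electronic energy: the same order in free energy in 88, the other order in none, too close to call in 5; this pair is among those counted. With a further pair of the class in view, the gap in free energy is usually found within 0.6 kcal/mol of the gap in electronic energy; a single barrier moves no further here than a gap: 0.1 kcal/mol in the median against 0.3 kcal/mol; these numbers are on the change of the kind of energy alone, not on how true the harmonic treatment is. This pair's own move of the gap, 0.3 kcal/mol, lies within the 0.6 kcal/mol that covers eight cases of ten; the pair's order holds: the methoxymethyl member has the lower barrier in electronic energy and in free energy.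

How often such an estimate holds was counted on some computed cases of the class; for further cases it may hold less often.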